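In the reactant `C[Si](C)(C)[C:9](=[CH2:3])[CH-:4][N+:7](C)=[CH2:1]` a trimethylsilyl group sits on C9 and a methyl group on N7. C9 also carries the methylene end C3 through a double bond, and N7 carries the methylene end C1 through another. C4, with one hydrogen, links C9 to N7; as drawn, C4 bears the formal negative charge and N7 the formal positive charge. The product side of the reaction is `C[Si](C)(C)[C:9]1=[CH:4][N:7](C)[CH2:1][CH2:3]1`, which holds a five-membered ring. Read along the chain, the atoms run C3, C9, C4, N7, C1, so the two methylene ends are the atoms that meet. As drawn, from left to right, this step is a 1,5-electrocyclisation of a C-vinyl azomethine ylide.

One bond forms in the drawing: C1-C3 closes the ring. C9-C3 drops to a single bond, N7-C1 drops to a single bond, and C4-C9 rises to a double bond. Both formal charges are gone on the product side, where N7 is a neutral ring nitrogen still bearing its methyl group and C9 still bears the trimethylsilyl group. C4 keeps its one hydrogen, and C1 and C3 stand as ring methylene groups. Along the path the bonds change in one stage.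

In the calculation behind what comes next, the level is B3LYP-D3(BJ)/def2-SVP in the gas phase and the energies are given in electronic energy, unless something else is named; a barrier is counted from the minimum at the reactant end of the path. Bond orders are Wiberg bond orders in the IAO basis and charges are IAO charges.

Where does the transition state lie? The transition state comes at 31% of the stretch of the path in which the bonds change.

How far has the bond change come at that point? Judged by how far the bond change has come at the transition state, 29% (under 40% early, over 60% late), the transition state is early; the per cent of the stretch says where it lies on the way, which is another measure.

How high is the barrier? The calculation gives a barrier in electronic energy above the minimum at the reactant end of the path at B3LYP-D3(BJ)/def2-SVP in the gas phase that comes to 8.2 kcal/mol. Beside it stands a barrier in electronic energy above the minimum at the reactant end of the path at ωB97M-V/def2-TZVP//B3LYP-D3(BJ)/def2-SVP in the gas phase that comes to 7.5 kcal/mol.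

At what point of the stretch has C1-C3 made half of its change? C1-C3 reaches half of its change at 48% of the stretch of the path in which the bonds change.

C1 and C3 are the atoms to look at next. 51% into the stretch of the path in which the bonds change, the electronic energy at B3LYP-D3(BJ)/def2-SVP in the gas phase stands at 4.7 kcal/mol above the minimum at the reactant end of the path; C1-C3 is 2.29 Å long (bond order 0.63).

Then the bond to look at is C1-C3. 100% into that stretch the energy stands at -31.2 kcal/mol; C1-C3 is 1.70 Å long (bond order 0.97). The point at 100% of that stretch is not the path's end: its energy stands 11.2 kcal/mol above the minimum at the product end of the path. The step has a reaction energy in electronic energy between the minima at the two ends of the path at B3LYP-D3(BJ)/def2-SVP in the gas phase that comes to -42.4 kcal/mol.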